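Before trusting any number, look at what the drawings alone show. The first partner is `[CH2:3]=[N+:5]=[N-:1]`: a methylene end C3, a central nitrogen N5 with a formal positive charge, and a terminal nitrogen N1 with a formal negative charge. The second partner is `C=CCN1C(=O)[CH:2]=[CH:9]C1=O`: a ring of five atoms holding one nitrogen, two carbonyl groups and the double bond C2-C9. Each of C2 and C9 sits next to one carbonyl carbon. The ring nitrogen carries an allyl group, whose own double bond appears unchanged in the product `C=CCN1C(=O)[C@@H:2]2[CH2:3][N:5]=[N:1][C@@H:9]2C1=O`.

What has to happen to get there? C3-C2 forms and N1-C9 forms, so a second ring is joined onto the imide ring along C2-C9. C2-C9 drops to a single bond, and C3-N5 drops to a single bond. In the product N5 and N1 carry no formal charge. The reacting atoms C3, N5, N1, C9 and C2 make up a ring of five atoms at the transition state.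

That leaves several things open. How close are the two pairs of atoms at a point near the start of the path, and what has been paid in energy there? Where on the path is the top, and how high is it? Do the bonds change in one go or in separate episodes? And where do both new bonds stand near the end?

Two conventions must be fixed, or the numbers mean nothing. On the bonds, by bond order is meant the Wiberg bond order in the IAO basis. On the energies, energies are given in electronic energy at B3LYP-D3(BJ)/def2-SVP in the gas phase, unless something else is named, and a barrier is counted from the complex of the two partners.

Now the first point, where the things to look at are the two gaps between the partners, from C3 to C2 and from N1 to C9. The calculation finds that at 25% of the stretch of the path in which the bonds change the electronic energy at B3LYP-D3(BJ)/def2-SVP in the gas phase is 9.7 kcal/mol above the complex of the two partners, with C3-C2 at 2.34 Å (bond order 0.21), N1-C9 at 2.50 Å (0.14).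

Where is the top? In the computed path the transition state comes at 37% of the stretch of the path in which the bonds change, and judged by how far the bond changes have come, the transition state is early. How high is it? The saddle point stands for a barrier of 11.3 kcal/mol in electronic energy above the complex of the two partners at B3LYP-D3(BJ)/def2-SVP in the gas phase. A sceptic asks whether a second method moves that value; single-point energies on the same geometries yield a barrier of 12.8 kcal/mol in electronic energy above the complex of the two partners at ωB97M-V/def2-TZVP//B3LYP-D3(BJ)/def2-SVP in the gas phase.

Is there more than one episode of bond change? Here along the path the bonds change in one stage. For each new bond a midpoint can be named: C3-C2 reaches half of its change at 44% of the stretch of the path in which the bonds change, and N1-C9 reaches half of its change at 58% of that stretch.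

What remains is the product end, where the question is how close both new bonds have come to ordinary single bonds and where the energy stands. There, at 96% of the stretch of the path in which the bonds change the electronic energy at B3LYP-D3(BJ)/def2-SVP in the gas phase is 21.6 kcal/mol below the complex of the two partners, with C3-C2 at 1.56 Å (bond order 0.95), N1-C9 at 1.68 Å (0.85).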